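`C[C:9]([CH:3]=[CH2:6])=[CH2:8].O=C/[CH:2]=[CH:4]/Cl`

I start with the bonds. C6-C2 forms. C8-C4 forms. Those are the only two new bonds, and no bond breaks outright. The rest is a change of bond order. C6-C3 drops to a single bond. C9-C8 drops to a single bond. C2-C4 drops to a single bond. C3-C9 rises to a double bond.

Now the molecules. The diene is `C[C:9]([CH:3]=[CH2:6])=[CH2:8]`. Its ends are C6 and C8, and the methyl group stands on C9. Its partner is `O=C/[CH:2]=[CH:4]/Cl`. There C2 carries the aldehyde group and C4 carries the chlorine atom. I join C6 to C2 and C8 to C4 and arrive at `C[C:9]1=[CH:3][CH2:6][C@@H:2](C=O)[C@H:4](Cl)[CH2:8]1`. I check the drawing. The aldehyde carbon C2 is next to the methylene C6. The chlorine carbon C4 is next to the methylene C8. The methyl group stays on C9, now at the double bond of the product. Good.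

At the saddle point the reacting atoms form a ring of six atoms. The diene is s-cis there, and the approach is endo. I commit to that shape and move on.

Next I need energies, and I fix the convention at once: what follows is electronic energy at B3LYP-D3(BJ)/def2-SVP in the gas phase wherever nothing else is named, with each barrier counted from the separated molecules. The saddle point and the minima on both sides were optimised at that level. Every other level is a single point on those structures.

What is open? How high is the barrier at the geometry's own level? What does each of the two other levels give for this saddle point? By how much does each differ from the geometry's own level?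

Barriers come next. In the calculation, the barrier in electronic energy above the separated molecules in the gas phase, always with the saddle point and the minima on both sides as optimised at B3LYP-D3(BJ)/def2-SVP, comes to 9.6 kcal/mol at B3LYP-D3(BJ)/def2-SVP, 16.5 kcal/mol at M06-2X/def2-TZVP and 18.6 kcal/mol at ωB97X-D/def2-TZVP.

Then the reaction energies, level by level. The geometry's own level yields a reaction energy of -47.4 kcal/mol in electronic energy between the separate, relaxed molecules of the two sides at B3LYP-D3(BJ)/def2-SVP in the gas phase. Next I note a reaction energy of -45.8 kcal/mol in electronic energy between the separate, relaxed molecules of the two sides at M06-2X/def2-TZVP//B3LYP-D3(BJ)/def2-SVP in the gas phase. The third entry is a reaction energy of -46.3 kcal/mol in electronic energy between the separate, relaxed molecules of the two sides at ωB97X-D/def2-TZVP//B3LYP-D3(BJ)/def2-SVP in the gas phase.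

Now the shifts, in the same order of levels. Going from B3LYP-D3(BJ)/def2-SVP to M06-2X/def2-TZVP//B3LYP-D3(BJ)/def2-SVP, in electronic energy in the gas phase, raises the barrier, counted from the separated molecules, by 6.9 kcal/mol. Going from B3LYP-D3(BJ)/def2-SVP to ωB97X-D/def2-TZVP//B3LYP-D3(BJ)/def2-SVP, in electronic energy in the gas phase, raises the barrier, counted from the separated molecules, by 9.0 kcal/mol.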